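How far apart do the barriers of this step lie in two calculations on the same geometries, and what do I allow for on a next step of its class?

The bonds to be made and broken can be read from the labels of the step as drawn: `C/[N:5]=[N+:8](\C)[N-:4]C(=O)C(F)(F)F.CO[C:7]#[C:6]C>>CO[C:7]1=[C:6](C)[N:4](C(=O)C(F)(F)F)[N:8](C)[N:5]1C`. The step drawn here, read from left to right, is a 1,3-dipolar cycloaddition of an azimine to an alkyne.

Two bonds form, N5-C7 and N4-C6, and each joins an end of a nitrogen chain to a carbon of a triple bond. Every atom of both molecules stays in the product.

Take the azimine. Its chain has three nitrogens, N5, N8 and N4. N5 carries a methyl group and is joined to N8 by a double bond. N8, the central atom of the chain, carries another methyl group and the formal positive charge. N4 is joined to N8 by a single bond, carries the formal negative charge, and bears a trifluoroacetyl group through its carbonyl carbon.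

Now the alkyne. C7 and C6 are joined by the triple bond. C7 carries a methoxy group through its oxygen, and C6 carries a methyl group. N5 meets C7, the carbon with the methoxy group, and N4 meets C6, the carbon with the methyl group.

At the saddle point the reacting atoms form a ring of five atoms.

N5-N8 drops to a single bond, and C7-C6 drops to a double bond. What is new in the product is a five-membered ring, closed by the bonds N5-C7 and N4-C6, with its one double bond between C7 and C6. The formal charges on N8 and N4 are gone.

Gas phase, electronic energies, barriers from the separated molecules; the geometries come from B3LYP-D3(BJ)/def2-SVP. The barrier of this step: 15.9 kcal/mol at B3LYP/def2-SVP; 5.4 kcal/mol at B3LYP-D3(BJ)/def2-SVP; the move, -10.5 kcal/mol. Of its class 255 steps are computed alike: for them that move has a median of -8.8 kcal/mol, and eight of ten lie between -10.2 kcal/mol and -7.4 kcal/mol: this step lies under the lower end of that span. In eight of ten or more of these steps the class's median, added to the barrier at B3LYP/def2-SVP, gave the barrier at B3LYP-D3(BJ)/def2-SVP to within 1.4 kcal/mol: on a next step of the class computed alike allow for that much. Held against this step: the sum, 7.1 kcal/mol, lies 1.7 kcal/mol from the barrier at B3LYP-D3(BJ)/def2-SVP, 5.4 kcal/mol: outside the allowance. On the same geometries the more reliable ωB97M-V/def2-TZVP gives this step a barrier of 12.9 kcal/mol.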